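Question: for the rearrangement `Oc1ccc(/[CH:8]=[CH:1]\[CH2:3][O:9][CH:6]=[CH2:7])cc1>>Oc1ccc([C@@H:8]([CH2:7][CH:6]=[O:9])[CH:1]=[CH2:3])cc1`, how does the computed barrier differ among the levels applied to one set of optimised structures?

Answer. The bonds change within a ring of six reacting atoms at the saddle point, made up of C8, C1, C3, O9, C6 and C7, and the calculation finds this ring in a boat shape. The reactant `[CH2:7]=[CH:6][O:9][CH2:3]/[CH:1]=[CH:8]\c1ccc(O)cc1` holds these six atoms as an open chain. Its two ends are C7 and C8. C7-C8 forms, and O9-C3 breaks. Around these two events the remaining four bonds of the ring change their order. C6-O9 rises to a double bond and C3-C1 rises to a double bond. C7-C6 drops to a single bond and C1-C8 drops to a single bond. The product `[CH2:3]=[CH:1][C@H:8]([CH2:7][CH:6]=[O:9])c1ccc(O)cc1` therefore carries an aldehyde group at C6 and a terminal vinyl group at C1 and C3, while C8 keeps the hydroxyphenyl ring and becomes a stereocentre.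

The saddle point and the minima on both sides were optimised at B3LYP-D3(BJ)/def2-SVP in the gas phase; the two other levels are single points on those structures. What does going to each of them do to the barrier, and how high is the barrier at each? How do the reaction energies come out?

A convention comes before any energy: what follows is electronic energy at B3LYP-D3(BJ)/def2-SVP in the gas phase wherever nothing else is named, with each barrier counted from the reactant at its lowest located minimum.

The shifts are taken with one basis set after the other. In electronic energy in the gas phase, the change from B3LYP-D3(BJ)/def2-SVP to ωB97X-D/6-311+G(d,p)//B3LYP-D3(BJ)/def2-SVP raises the barrier, counted from the reactant at its lowest located minimum, by 5.5 kcal/mol. In electronic energy in the gas phase, the change from B3LYP-D3(BJ)/def2-SVP to ωB97X-D/def2-TZVP//B3LYP-D3(BJ)/def2-SVP raises the barrier, counted from the reactant at its lowest located minimum, by 6.5 kcal/mol.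

As for the barriers themselves, the barrier in electronic energy above the reactant at its lowest located minimum in the gas phase, always with the saddle point and the minima on both sides as optimised at B3LYP-D3(BJ)/def2-SVP, comes to 33.5 kcal/mol at B3LYP-D3(BJ)/def2-SVP, 39.1 kcal/mol at ωB97X-D/6-311+G(d,p) and 40.0 kcal/mol at ωB97X-D/def2-TZVP.

For the reaction energy, the geometry's own level yields a -11.9 kcal/mol reaction energy in electronic energy between the separate, relaxed molecules of the two sides at B3LYP-D3(BJ)/def2-SVP in the gas phase. The next level has a -15.9 kcal/mol reaction energy in electronic energy between the separate, relaxed molecules of the two sides at ωB97X-D/6-311+G(d,p)//B3LYP-D3(BJ)/def2-SVP in the gas phase. The remaining level returns a -14.7 kcal/mol reaction energy in electronic energy between the separate, relaxed molecules of the two sides at ωB97X-D/def2-TZVP//B3LYP-D3(BJ)/def2-SVP in the gas phase.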